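`Brc1ccc([C@H:6]([CH:7]=[CH2:8])[O:3][C:2]#[N:9])cc1`

Look at the ring of atoms in which the bonds change: O3, C2, N9, C8, C7 and C6, the six reacting atoms that close up into a ring at the saddle point. The starting molecule is `Brc1ccc([C@H:6]([CH:7]=[CH2:8])[O:3][C:2]#[N:9])cc1`. You see a carbon, C6, that carries a bromophenyl group, a vinyl group made of C7 and C8, and an oxygen, O3, which in turn holds the cyano carbon C2 with its nitrogen N9.

What has to happen to reach `Brc1ccc(/[CH:6]=[CH:7]\[CH2:8][N:9]=[C:2]=[O:3])cc1`? N9-C8 forms. O3-C6 breaks. Inside the chain, C6-C7 rises to a double bond and C7-C8 drops to a single bond. In the heteroatom part, C2-O3 rises to a double bond, while N9-C2 goes from a triple bond as drawn to a double bond as drawn. One bond forms, one breaks, and the group that was held through oxygen ends up held through nitrogen at the other end of the allyl unit.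

Where do the structures come from? The saddle point and the minima on both sides were optimised at B3LYP-D3(BJ)/def2-SVP, and every other level you will hear about is a single point on those geometries. A word on conventions, then: energies are given in electronic energy at B3LYP-D3(BJ)/def2-SVP in the gas phase, unless something else is named, and a barrier is counted from the reactant at its lowest located minimum.

How high is the barrier at the geometry's own level? For this step you get a barrier in electronic energy above the reactant at its lowest located minimum at B3LYP-D3(BJ)/def2-SVP in the gas phase that comes to 11.8 kcal/mol. And what do the other levels say of the same saddle point? Take them one by one. With the dispersion term left off, the result is a barrier in electronic energy above the reactant at its lowest located minimum at B3LYP/def2-SVP//B3LYP-D3(BJ)/def2-SVP in the gas phase that comes to 14.5 kcal/mol. The next level yields a barrier in electronic energy above the reactant at its lowest located minimum at PBE0-D3(BJ)/def2-SVP//B3LYP-D3(BJ)/def2-SVP in the gas phase that comes to 15.5 kcal/mol. Then comes a barrier in electronic energy above the reactant at its lowest located minimum at M06-2X/6-31G(d)//B3LYP-D3(BJ)/def2-SVP in the gas phase that comes to 20.6 kcal/mol. The fourth single point returns a barrier in electronic energy above the reactant at its lowest located minimum at ωB97X-D/def2-SVP//B3LYP-D3(BJ)/def2-SVP in the gas phase that comes to 19.1 kcal/mol.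

What about the energy of the reaction itself? The optimised minima give a -33.6 kcal/mol reaction energy in electronic energy between the separate, relaxed molecules of the two sides at B3LYP-D3(BJ)/def2-SVP in the gas phase. Beside it stands a -33.4 kcal/mol reaction energy in electronic energy between the separate, relaxed molecules of the two sides at B3LYP/def2-SVP//B3LYP-D3(BJ)/def2-SVP in the gas phase. You then meet a -35.6 kcal/mol reaction energy in electronic energy between the separate, relaxed molecules of the two sides at PBE0-D3(BJ)/def2-SVP//B3LYP-D3(BJ)/def2-SVP in the gas phase, and next a -27.0 kcal/mol reaction energy in electronic energy between the separate, relaxed molecules of the two sides at M06-2X/6-31G(d)//B3LYP-D3(BJ)/def2-SVP in the gas phase. The list closes with a -33.9 kcal/mol reaction energy in electronic energy between the separate, relaxed molecules of the two sides at ωB97X-D/def2-SVP//B3LYP-D3(BJ)/def2-SVP in the gas phase.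

Now the shifts of the barrier, in the same order. At B3LYP-D3(BJ)/def2-SVP, in electronic energy, the D3(BJ) dispersion term lowers the barrier, counted from the reactant at its lowest located minimum, by 2.6 kcal/mol. Set against B3LYP-D3(BJ)/def2-SVP, PBE0-D3(BJ)/def2-SVP//B3LYP-D3(BJ)/def2-SVP raises the barrier, counted from the reactant at its lowest located minimum, by 3.7 kcal/mol, both in electronic energy in the gas phase. Set against B3LYP-D3(BJ)/def2-SVP, M06-2X/6-31G(d)//B3LYP-D3(BJ)/def2-SVP raises the barrier, counted from the reactant at its lowest located minimum, by 8.8 kcal/mol, both in electronic energy in the gas phase. Set against B3LYP-D3(BJ)/def2-SVP, ωB97X-D/def2-SVP//B3LYP-D3(BJ)/def2-SVP raises the barrier, counted from the reactant at its lowest located minimum, by 7.3 kcal/mol, both in electronic energy in the gas phase.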